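`N#Cc1cccc(C[S:7][O:5][CH2:8][C:6]#[CH:1])c1`

Start with what you can read off the structures. S7 carries a benzyl group whose ring bears a cyano group, and S7 is bonded to O5. O5 is bonded to the methylene carbon C8. Next to C8 stands C6, the inner carbon of an alkyne, and C1, with its one hydrogen, is the alkyne's far end. Here is the step as drawn: `N#Cc1cccc(C[S:7][O:5][CH2:8][C:6]#[CH:1])c1>>N#Cc1cccc(C[S@@:7]([CH:1]=[C:6]=[CH2:8])=[O:5])c1`.

The step drawn here, read from left to right, is a [2,3]-sigmatropic rearrangement of a propargylic sulfenate to an allenyl sulfoxide.

What has to change? C1-S7 forms and C8-O5 breaks. In the drawing, C6-C8 rises to a double bond, O5-S7 rises to a double bond, and C1-C6 goes from triple to double. S7, O5, C8, C6 and C1 make up the ring of five atoms at the transition state.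

Now, what would you predict from the drawing alone? One would expect all of this to happen in a single stage, with one transition state and no intermediate. The forecaster reasoned that a weak sulfur-oxygen single bond and an alkyne would give way to a strong sulfur-oxygen double bond and an allene, and that the step should therefore release much energy. The forecaster concluded that the transition state should come early, with C8-O5 still largely intact. The forecaster reasoned that large, soft, nucleophilic sulfur would reach C1 first, and that C8-O5 would break mainly past the transition state. The forecaster also guessed a figure for the barrier.

Now to the calculation: energies are given in electronic energy at B3LYP-D3(BJ)/def2-SVP in the gas phase, unless something else is named, and a barrier is counted from the minimum at the reactant end of the path. The bond orders are of Wiberg's kind, in the IAO basis.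

Keep your eye on C1-S7 and C8-O5: at 3% of the stretch of the path in which the bonds change the electronic energy at B3LYP-D3(BJ)/def2-SVP in the gas phase is 10.8 kcal/mol above the minimum at the reactant end of the path, with C1-S7 at 2.86 Å (bond order 0.05), C8-O5 at 1.48 Å (0.88).

In how many stages do the bonds change? The blind forecast that the path would run in one stage holds: along the path the bonds change in one stage.

Where does the transition state lie? The transition state comes at 42% of the stretch of the path in which the bonds change. The blind forecast that the transition state would be early does not hold: the two forming and breaking bonds have made 45% of their change in bond order at the transition state, on average: by that measure (under 40% early, over 60% late) it is central; where it lies on the way, in per cent of the stretch, is another measure.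

In what order do C1-S7 and C8-O5 change? The blind forecast that C1-S7 would change before C8-O5 along the path stays open: the calculation does not settle it. C1-S7 reaches half of its change at 47% of the stretch of the path in which the bonds change, and C8-O5 reaches half of its change at 43% of that stretch.

Look at C1-S7 and C8-O5 once more: at 49% of the stretch of the path in which the bonds change the electronic energy at B3LYP-D3(BJ)/def2-SVP in the gas phase is 20.1 kcal/mol above the minimum at the reactant end of the path, with C1-S7 at 2.28 Å (bond order 0.45), C8-O5 at 1.98 Å (0.38).

The point at 49% of that stretch is not the path's end: its energy stands 19.0 kcal/mol above the minimum at the product end of the path. Next comes a 1.1 kcal/mol reaction energy in electronic energy between the minima at the two ends of the path at B3LYP-D3(BJ)/def2-SVP in the gas phase.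

How high is the barrier? The calculation arrives at a 23.4 kcal/mol barrier in electronic energy above the minimum at the reactant end of the path at ωB97M-V/def2-TZVP//B3LYP-D3(BJ)/def2-SVP in the gas phase. The path's own figure is a 20.7 kcal/mol barrier in electronic energy above the minimum at the reactant end of the path at B3LYP-D3(BJ)/def2-SVP in the gas phase. The blind forecast of 20.0 kcal/mol for the barrier in electronic energy above the minimum at the reactant end of the path at B3LYP-D3(BJ)/def2-SVP in the gas phase came out 0.7 kcal/mol too low, which counts as a hit. Oxidised sulfur needs a larger basis than def2-SVP. This step's reaction energy is better taken from ωB97M-V/def2-TZVP, which on the same geometries gives -5.7 kcal/mol. In electronic energy the step is therefore downhill, not uphill.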